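`N[c:5]1[n:3][cH:4][cH:8][cH:2][n:9]1`

One bond has to be made here: C5-C8 forms, straight across the six-membered ring of `N[c:5]1[n:3][cH:4][cH:8][cH:2][n:9]1`, from the carbon that bears the amino group to the carbon opposite it. As drawn, no bond breaks. The rest is a reshuffling of the ring bonds. C4-C8 drops to a single bond and C8-C2 drops to a single bond, leaving C8 with four single bonds. C5-N3 drops to a single bond and C5-N9 drops to a single bond, leaving C5 joined to the amino nitrogen, N3, N9 and C8. N3-C4 rises to a double bond and C2-N9 rises to a double bond. The product `N[C:5]12[N:3]=[CH:4][CH:8]1[CH:2]=[N:9]2` is then two four-membered rings that share the new bond, each ring holding one carbon-nitrogen double bond.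

The saddle point and the minima on both sides of it were optimised at B3LYP-D3(BJ)/def2-SVP in the gas phase. The other levels are single points on those geometries.

As a bench chemist I have three plain questions. How high is the climb out of the flat ring? How does the number differ from one named level to the next? What does the bicyclic product cost against the starting ring?

A word on bookkeeping comes before any energy: barriers are counted from the minimum at the reactant end of the path; unless something else is named they are given in electronic energy, in the gas phase, at B3LYP-D3(BJ)/def2-SVP.

As for the climb, on the geometries optimised at B3LYP-D3(BJ)/def2-SVP, the saddle point's and those of the minima on both sides, the barrier in electronic energy above the minimum at the reactant end of the path in the gas phase comes to 96.0 kcal/mol at B3LYP-D3(BJ)/def2-SVP, 95.5 kcal/mol at B3LYP/def2-SVP and 87.9 kcal/mol at ωB97M-V/def2-TZVP.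

Now the two ends of the path. At the geometry's own level the calculation finds a reaction energy in electronic energy between the minima at the two ends of the path at B3LYP-D3(BJ)/def2-SVP in the gas phase that comes to 90.8 kcal/mol. The single points on the same structures give a reaction energy in electronic energy between the minima at the two ends of the path at B3LYP/def2-SVP//B3LYP-D3(BJ)/def2-SVP in the gas phase that comes to 90.3 kcal/mol. The third level in the set yields a reaction energy in electronic energy between the minima at the two ends of the path at ωB97M-V/def2-TZVP//B3LYP-D3(BJ)/def2-SVP in the gas phase that comes to 80.5 kcal/mol.

What remains is the barrier's shift against the level of the geometry, level by level in the same sequence. Going from B3LYP-D3(BJ)/def2-SVP to B3LYP/def2-SVP//B3LYP-D3(BJ)/def2-SVP, in electronic energy in the gas phase, moves the barrier, counted from the minimum at the reactant end of the path, by 0.5 kcal/mol, which counts as about the same. Going from B3LYP-D3(BJ)/def2-SVP to ωB97M-V/def2-TZVP//B3LYP-D3(BJ)/def2-SVP, in electronic energy in the gas phase, lowers the barrier, counted from the minimum at the reactant end of the path, by 8.1 kcal/mol.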